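In the step `c1(c(cc(c(OC[CH:1]=[CH2:9])[c:6]1)-n1c2ccccc2nc1N)C)C>>O1C[C@H:1]([c:6]2c(C)c(C)cc(c12)-n1c2c(cccc2)nc1N)[CH2:9]`, how high is the barrier to joining C6 to C1?

As drawn, the step is a five-membered ring closure by an aryl radical on an allyl group.

In the reactant, C6 is the ring carbon with the unpaired electron. It bears no hydrogen and stands between a ring carbon carrying a methyl group and the ring carbon carrying the ether oxygen. That oxygen is joined to a methylene group, the methylene group to C1, and C1 is doubly bonded to the terminal carbon C9. Further round the ring stand a second methyl group and an aminobenzimidazole attached through nitrogen. One new bond is drawn: C1-C6 forms. Nothing breaks, and C9-C1 turns into a single bond. In the product, C9 is a methylene carbon outside the new ring and bears the unpaired electron.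

How long is the forming bond at the saddle point, and how far has the alkene bond stretched there? The alkene unit of the reactant shows C9-C1 of length 1.32 Å at the start of the path. The optimised structure of the saddle point has C1-C6 of length 2.30 Å in the transition state and a C9-C1 distance of 1.35 Å in the transition state. The new ring has a C1-C6 separation of 1.52 Å at the path's product end, and the bond out to the methylene carbon has a C9-C1 length of 1.48 Å at the product end of the path.

What do these structures cost in energy? Here, the zero is the minimum on the reactant side, in gas-phase free energy (298 K, 1 atm, low modes treated after Grimme).

Both energies and geometries come from the neural network potential OrbMol v2.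

The step has a barrier of 2.6 kcal/mol. And where does it finish? The computation finds a reaction energy that comes to -32.7 kcal/mol between the minima at either end. A single starting conformer lies behind the barrier. The potential approximates ωB97M-V in def2-TZVPD.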